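In `CC(=O)[C:4]#[N+:3][N-:8]C.CN(C)[C:5]#[N:6]>>CC(=O)[c:4]1[n:3][n:8](C)[c:5](N(C)C)[n:6]1` two bonds have to be made, C4-N6 and N8-C5. C4-N3 and N6-C5 are drawn triple on the left, and both end up in a five-membered ring that also takes in N3 and N8. The step drawn here, read from left to right, is a 1,3-dipolar cycloaddition of a nitrile imine to a nitrile.

Partner A is `C[N-:8][N+:3]#[C:4]C(C)=O`, which bears N3, C4 and N8, and partner B is `CN(C)[C:5]#[N:6]`, which bears C5 and N6. C4 carries an acetyl group, N8 carries a methyl group, and C5 carries a dimethylamino group. The ring closes when C4 meets N6 and N8 meets C5. Do these two contacts build up at one pace, or does one of them open the way for the other?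

The charges are IAO charges and the bond orders are of Wiberg's kind, in the IAO basis, at B3LYP-D3(BJ)/def2-SVP. How long are the new bonds at the saddle point? The optimised structure has 1.99 Å for C4-N6 and 2.71 Å for N8-C5 at the transition state. The finished ring has C4-N6 at 1.37 Å at the product end of the path and N8-C5 at 1.37 Å.

Which of the two new bonds has come further? The bond order of C4-N6 at the transition state, 0.33, is larger than that of N8-C5, 0.08. In terms of progress, C4-N6 stands at 26% of its change in bond order at the transition state, and N8-C5 stands at 6% of its change in bond order. And what of C4-N3 and N6-C5? The transition state shows a bond order of 1.92 for C4-N3 and a bond order of 2.54 for N6-C5.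

Where between the two ends of the path does this structure lie? The saddle point is early. Is there an intermediate on the way to the ring? The path runs in two stages through a single transition state, with no minimum between them, and along the path N8-C5 lags behind C4-N6.

Which pair of frontier orbitals stands closer across the two partners? The gap from the HOMO of partner B to the LUMO of partner A at B3LYP-D3(BJ)/def2-SVP, 5.1 eV, is smaller than the gap from the HOMO of partner A to the LUMO of partner B at B3LYP-D3(BJ)/def2-SVP, 7.5 eV.

What does it cost to bend each partner into its shape at the saddle point? For the energies from here on, energies are given in electronic energy at ωB97X-D/def2-TZVP//B3LYP-D3(BJ)/def2-SVP in the gas phase, unless something else is named, and a barrier is counted from the separated molecules. The electronic distortion energy of partner B at B3LYP-D3(BJ)/def2-SVP in the gas phase, 1.2 kcal/mol, is smaller than that of partner A, 15.6 kcal/mol. Set against that cost stands an electronic interaction energy of -17.8 kcal/mol between the two distorted partners at the transition state at B3LYP-D3(BJ)/def2-SVP in the gas phase.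

How high is the climb? The calculation finds a 5.7 kcal/mol barrier in electronic energy above the separated molecules at ωB97X-D/def2-TZVP//B3LYP-D3(BJ)/def2-SVP in the gas phase. And where does the step end, once the ring is closed? It ends with a reaction energy of -85.2 kcal/mol in electronic energy between the separate, relaxed molecules of the two sides at ωB97X-D/def2-TZVP//B3LYP-D3(BJ)/def2-SVP in the gas phase.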